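Start with what sits on the reacting atoms. In `c1ccc([C:5]#[N+:3][S-:6])cc1` a chain of three atoms runs C5, N3, S6. C5 carries the phenyl ring, N3 stands in the middle with nothing on it, and S6 is the bare end. The drawing puts a formal plus on N3 and a formal minus on S6. In `FC(F)(F)OC[C:2]#[CH:4]` the triple bond joins C2 and C4. C4 is the terminal carbon and holds its hydrogen, while C2 carries the methylene that leads on to the oxygen and the trifluoromethyl group, which we can call the side chain.

There are two ways to line these molecules up. Each makes the same two kinds of bond, one carbon-carbon and one carbon-sulfur, and they differ in which alkyne carbon goes where. In the substituted carbon at carbon path, `c1ccc([C:5]#[N+:3][S-:6])cc1.FC(F)(F)OC[C:2]#[CH:4]>>FC(F)(F)OC[c:2]1[c:5](-c2ccccc2)[n:3][s:6][cH:4]1`, C5-C2 forms and S6-C4 forms. Its product `FC(F)(F)OCc1csnc1-c1ccccc1` has the phenyl ring and the side chain on neighbouring ring carbons. In the substituted carbon at sulfur path, `c1ccc([C:5]#[N+:3][S-:6])cc1.FC(F)(F)OC[C:2]#[CH:4]>>FC(F)(F)OC[c:2]1[s:6][n:3][c:5](-c2ccccc2)[cH:4]1`, C5-C4 forms and S6-C2 forms. Its product `FC(F)(F)OCc1cc(-c2ccccc2)ns1` has the side chain on the ring carbon bonded to sulfur, and the ring carbon with its hydrogen stands between the two substituted carbons. Each product is a five-membered ring with sulfur and nitrogen side by side.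

The forecaster reasoned that the substituted carbon at carbon path would put the phenyl ring and the side chain next to each other in the ring as it forms. It thought that the two groups would already get in each other's way at the transition state. The other path should set the small terminal hydrogen beside the phenyl ring and bring the substituted carbon to the open sulfur end. The forecaster thought that sulfur would be the more accommodating end of the chain. The forecaster also argued that the oxygen-bearing side chain would polarise the triple bond mildly. That bias should pair the sulfur end with the substituted carbon and the terminal carbon with C5. The forecaster expected that the substituted carbon at sulfur path would have the lower barrier. The forecaster also guessed the size of the gap.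

Unless the sentence names something else, read every energy as electronic energy at ωB97M-V/def2-TZVP on geometries from B3LYP-D3(BJ)/def2-SVP in the gas phase and every barrier as measured from the separated molecules. The blind forecast that the substituted carbon at sulfur path would have the lower barrier holds: the barrier in electronic energy above the separated molecules at ωB97M-V/def2-TZVP//B3LYP-D3(BJ)/def2-SVP in the gas phase on the substituted carbon at sulfur path, 8.2 kcal/mol, is lower than that on the substituted carbon at carbon path, 9.7 kcal/mol. As for the size of the gap, the blind forecast of 1.7 kcal/mol for the gap by which the substituted carbon at sulfur path would lie below the other, both barriers taken in electronic energy above the separated molecules at ωB97M-V/def2-TZVP//B3LYP-D3(BJ)/def2-SVP in the gas phase, came out 0.2 kcal/mol too large, which counts as a hit.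

Now to the saddle points themselves and the two new bonds of each path. For what comes, by bond order is meant the Wiberg bond order in the IAO basis, by charge the IAO charge, at B3LYP-D3(BJ)/def2-SVP. The transition state is early in both paths. Start with the path that joins C2 to C5: C5-C2 has made 17% of its change in bond order at the transition state of the substituted carbon at carbon path, and S6-C4 has made 22% of its change in bond order. At the transition state of the substituted carbon at carbon path, S6-C4 and C5-C2 are about equally far along. Now the path that joins C2 to S6: C5-C4 has made 20% of its change in bond order at the transition state of the substituted carbon at sulfur path, and S6-C2 has made 17% of its change in bond order.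

Set side by side, the substituted carbon at sulfur path is favoured over the substituted carbon at carbon path, of the paths computed, and the barrier in electronic energy above the separated molecules at ωB97M-V/def2-TZVP//B3LYP-D3(BJ)/def2-SVP in the gas phase of the substituted carbon at carbon path lies 1.5 kcal/mol above that of the substituted carbon at sulfur path.

The charges on the four reacting atoms come next. At the ends of C5-C2 sit a charge of 0.11 e on C5 at the transition state of the substituted carbon at carbon path and a charge of -0.11 e on C2. At the ends of S6-C4 sit a charge of 0.06 e on S6 and a charge of -0.18 e on C4. Over on C5-C4 the ends carry a charge of 0.13 e on C5 at the transition state of the substituted carbon at sulfur path and a charge of -0.24 e on C4. The ends of S6-C2 carry a charge of 0.02 e on S6 and a charge of -0.03 e on C2. Sulfur is the atom to compare directly: the charge on S6 at the transition state of the substituted carbon at carbon path, 0.06 e, is more positive than that at the transition state of the substituted carbon at sulfur path, 0.02 e.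

The two products are isomers, with the same atoms in a different order around the ring. For these two rings, the reaction energy in electronic energy between the separate, relaxed molecules of the two sides at ωB97M-V/def2-TZVP//B3LYP-D3(BJ)/def2-SVP in the gas phase on the substituted carbon at sulfur path, -87.2 kcal/mol, is higher than that on the substituted carbon at carbon path, -88.9 kcal/mol.

One last pair of numbers comes from the same two saddle points. The barrier in electronic energy above the separated molecules at B3LYP-D3(BJ)/def2-SVP in the gas phase on the substituted carbon at carbon path, 6.1 kcal/mol, is higher than that on the substituted carbon at sulfur path, 4.3 kcal/mol.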